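In the step `C[C@H]1C[CH2:6][O:7]1>>C[C@H]1C[C-:6]=[O+:7]1.[H][H]`, the reactant is an oxetane, a four-membered ring of one oxygen and three carbons. The reacting carbon C6 is a ring methylene group: it carries H6a and H6b, and its two ring neighbours are O7 and a second methylene carbon. O7, the ring oxygen, is bonded to C6 on one side and on the other to a methine carbon, which carries a methyl group and is the one stereocentre of the molecule. The methyl group thus stands on the ring carbon next to O7, and C6 carries hydrogen alone beyond its ring bonds. By its class are meant the steps of two public data sets, computed anew, that share its pattern of bonds formed, broken and changed in order between the same elements. Both hydrogens that react start on the same carbon. C6-H6a breaks and C6-H6b breaks in this one step, and H6a-H6b forms, giving dihydrogen, `[H][H]`. One molecule of reactant thereby gives two molecules of product, and a second reagent takes no part. C6-O7, a single bond in the reactant, rises to a double bond. The ring bonds from C6 to the second methylene carbon, from that carbon to the methine carbon and from the methine carbon to O7 stand unchanged as drawn, and so does the methyl group with the drawn stereocentre. At the saddle point, C6, H6a and H6b form a ring of three atoms, and C6-O7 lies outside that ring. What is new in `C[C@H]1C[C-:6]=[O+:7]1` is a carbon C6 that bears no hydrogen and a formal negative charge, beside O7 with a formal positive charge. The reactant is drawn neutral, and the two opposite formal charges leave this product neutral overall. Barriers from the minimum at the reactant end of the path, in electronic energy, in the gas phase, on geometries optimised at B3LYP-D3(BJ)/def2-SVP. From M06-2X/def2-TZVP to ωB97M-V/def2-TZVP this step's barrier goes from 93.4 kcal/mol to 90.6 kcal/mol: by -2.8 kcal/mol. The class's own record, 75 steps computed alike: a median move of -2.8 kcal/mol, eight of ten from -3.0 kcal/mol to -2.5 kcal/mol: this step lies inside that span. A next step of this class computed alike: its barrier at M06-2X/def2-TZVP plus the class's median, give or take 0.3 kcal/mol, is what to expect at ωB97M-V/def2-TZVP: it held in eight of ten or more of these steps. For this step the sum is 90.6 kcal/mol and the barrier at ωB97M-V/def2-TZVP 90.6 kcal/mol: 0.0 kcal/mol apart, within the allowance; with nothing added the two barriers lie 2.8 kcal/mol apart; this step is one of the 75 steps counted.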